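At the saddle point of `CC1(C)C[C:7](C)(O)[CH:8]1[OH:6]>>CC(C)(C[CH:7](C)O)[CH:8]=[O:6]`, the reacting atoms C7, C8, O6 and H6 form a ring of four atoms. This step is classed by the bonds that change in it: a carbon-hydrogen bond forms, a carbon-carbon bond breaks, a hydrogen-oxygen bond breaks and a carbon-oxygen single bond becomes a double bond; the other members are steps that start from one molecule, taken from two public data sets and computed anew, that share this pattern. The class takes in which changing bonds share an atom and leaves out all else in a structure; in size the members go up to 10 non-hydrogen atoms.

What is the starting molecule? It is a cyclobutane diol: four carbons make up its ring, and hydroxyl groups stand on the neighbouring ring carbons C7 and C8. One further ring carbon bears two methyl groups and is bonded to C8; the remaining ring carbon is a methylene bonded to C7.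

What sits at the reacting atoms? C7 bears a methyl group and a hydroxyl group beside its two ring bonds, and it carries no hydrogen. C8 bears one hydrogen and O6 beside its two ring bonds. O6 is the oxygen of the hydroxyl group on C8, and H6 is the hydrogen on that oxygen.

Which bonds change? The ring bond C7-C8 breaks, and the O6-H6 bond breaks in the same step. The C7-H6 bond forms, which places on C7 the hydrogen that O6 carried. C8-O6 rises to a double bond.

What is new in the product? The carbon ring is open, and the chain ends in an aldehyde group, with C8 as its carbon and O6 as its oxygen. C7 is now a secondary alcohol carbon bearing the former H6.

One level throughout, B3LYP-D3(BJ)/def2-SVP, geometries and harmonic frequencies included; 298.15 K, an ideal gas at 1 atm; in this class one molecule passes through the saddle point; each barrier is taken from the minimum at the reactant end of the path. To the electronic barrier are added the changes in zero-point energy and thermal enthalpy and the entropy term, which is minus the temperature times the change in entropy. -4.1 kcal/mol: that is the correction of this step, whose barrier is 74.9 kcal/mol in electronic energy and 70.8 kcal/mol in free energy. By itself the entropy term is -0.3 kcal/mol: on one molecule's way to the saddle point, translation and nearly all rotation stay as they were. Counted over 191 of the class's steps, the correction has a median of -5.2 kcal/mol; the middle four fifths reach from -6.4 kcal/mol to -3.9 kcal/mol; the step told here lies inside that range. With only the electronic barrier of a further step in hand: take off 5.2 kcal/mol, keep 1.3 kcal/mol as margin; at least four of five counted steps lay inside. Here: 74.9 kcal/mol less 5.2 kcal/mol leaves 69.7 kcal/mol, against 70.8 kcal/mol computed: 1.1 kcal/mol apart, inside the margin.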